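Student: How high is the barrier for opening this four-membered ring, and how much does the number change from one level of theory to another?

Tutor: Start with the bonds that have to change in `CC(C)(C)O[C:5]1=[CH:2][C:4](=O)[C@@H:7]1C#N>>CC(C)(C)O/[C:5]([CH:2]=[C:4]=O)=[CH:7]/C#N`. C4-C7 breaks, and that is the one bond lost outright. C4-C2 rises to a double bond, C5-C7 rises to a double bond, and C2-C5 drops to a single bond. Read the ring atoms off the left-hand side: C5, C2, C4 and C7 make up a four-membered ring. C5 carries the tert-butoxy group through its oxygen, C4 is the carbonyl carbon, and C7 carries the cyano group and one hydrogen. Between C2 and C5 stands the ring's double bond. On the right-hand side the ring is gone. The chain runs from the cyano group through C7 and C5 to C2 and C4, and C4 keeps its oxygen. As drawn, from left to right, this step is an electrocyclic ring opening of a cyclobutenone to a vinylketene.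

The saddle point between these two structures and the minima on both sides were optimised at B3LYP-D3(BJ)/def2-SVP. Every other level in this answer is a single point on those geometries. That leaves some open questions. How high is the barrier at the level of the geometries? What do ωB97M-V/def2-TZVP and ωB97X-D/def2-TZVP give for it? What does each level give for the energy between ring and open chain? And how far, and in which direction, does each single-point barrier lie from the number at the geometries' own level?

Unless something else is named, an energy here is an electronic energy at B3LYP-D3(BJ)/def2-SVP in the gas phase, and a barrier is counted from the minimum at the reactant end of the path. For the opening of the ring, the calculation has a 19.7 kcal/mol barrier in electronic energy above the minimum at the reactant end of the path at B3LYP-D3(BJ)/def2-SVP in the gas phase. Next comes a 22.8 kcal/mol barrier in electronic energy above the minimum at the reactant end of the path at ωB97M-V/def2-TZVP//B3LYP-D3(BJ)/def2-SVP in the gas phase. Then there is a 23.5 kcal/mol barrier in electronic energy above the minimum at the reactant end of the path at ωB97X-D/def2-TZVP//B3LYP-D3(BJ)/def2-SVP in the gas phase.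

Now the two ends of the path, the ring `CC(C)(C)OC1=CC(=O)[C@@H]1C#N` and the open chain `CC(C)(C)O/C(C=C=O)=C/C#N`. For this pair the calculation has a reaction energy in electronic energy between the minima at the two ends of the path at B3LYP-D3(BJ)/def2-SVP in the gas phase that comes to -0.8 kcal/mol. Beside it stands a reaction energy in electronic energy between the minima at the two ends of the path at ωB97M-V/def2-TZVP//B3LYP-D3(BJ)/def2-SVP in the gas phase that comes to 2.2 kcal/mol. Then there is a reaction energy in electronic energy between the minima at the two ends of the path at ωB97X-D/def2-TZVP//B3LYP-D3(BJ)/def2-SVP in the gas phase that comes to 2.9 kcal/mol.

That leaves the differences between levels, taken in the same order. Set against B3LYP-D3(BJ)/def2-SVP, ωB97M-V/def2-TZVP//B3LYP-D3(BJ)/def2-SVP raises the barrier, counted from the minimum at the reactant end of the path, by 3.1 kcal/mol, both in electronic energy in the gas phase. For the other single point, set against B3LYP-D3(BJ)/def2-SVP, ωB97X-D/def2-TZVP//B3LYP-D3(BJ)/def2-SVP raises the barrier, counted from the minimum at the reactant end of the path, by 3.8 kcal/mol, both in electronic energy in the gas phase.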